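Notes to self on one step, drawn as `C=C[N:8]=[N+:3]=[N-:4].COC(OC)[C:7]#[CH:6]>>C=C[n:8]1[n:3][n:4][cH:6][c:7]1C(OC)OC`.

The forecaster thought that both molecules looked unactivated, and it expected an ordinary uncatalysed step. It reasoned that the barrier would come from bending the linear azide and the linear alkyne toward the ring.

The step drawn here, read from left to right, is a 1,3-dipolar cycloaddition of an azide to an alkyne.

Partner A is `C=C[N:8]=[N+:3]=[N-:4]`, which bears N3, N4 and N8, and partner B is `[CH:6]#[C:7]C(OC)OC`, which bears C6 and C7.

Reading the drawing: N8 carries the vinyl group and stands at one end of the three-nitrogen chain, with N3 in the middle and N4 at the free end. N3 bears the formal plus charge and N4 the formal minus charge. C6 is the terminal alkyne carbon with its hydrogen, and C7 carries the dimethoxymethyl group. Two bonds form, N8-C7 and N4-C6. The product has a five-membered ring of three nitrogens and two carbons, with the vinyl group on one ring nitrogen and the dimethoxymethyl group on the neighbouring ring carbon.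

Back to the forecast. The forecaster reasoned that the dimethoxymethyl group on C7 would weakly withdraw and polarise the triple bond, and that C6 would be the more electrophilic carbon. It mistook N4 for the nucleophilic end, which in an azide is the substituted nitrogen, and so reasoned that N4 should go to C6 and that this bond should be the more advanced. The forecaster reasoned that the vinyl group would conjugate with N8 and spread some charge, which would make that end of the azide a little less reactive. It judged that N8-C7 should trail, with a group on each of its two atoms. The forecaster expected N4-C6 to be the shorter of the two at the transition state, and it expected N8-C7 to be the longer. The forecaster assumed that the complex of the two molecules would lie below the separated molecules, and that a barrier counted from it would be somewhat taller for that. The forecaster concluded that the transition state should be early. It reasoned that a strongly exothermic ring closure and forming bonds that are long against the final single bonds would point that way.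

Now the energies: what follows is electronic energy at ωB97M-V/def2-TZVP on geometries from B3LYP-D3(BJ)/def2-SVP in the gas phase, with each barrier counted from the complex of the two partners, wherever nothing else is named.

The path runs in one stage, and its saddle point has a single imaginary frequency of 379i cm-1.

How high is the climb? In the calculation, on the geometries optimised at B3LYP-D3(BJ)/def2-SVP, the saddle point's and those of the minima on both sides, the barrier in electronic energy above the complex of the two partners in the gas phase comes to 16.7 kcal/mol at B3LYP-D3(BJ)/def2-SVP, 19.4 kcal/mol at B3LYP-D3(BJ)/def2-TZVP, 20.4 kcal/mol at M06-2X/6-31G(d), 23.3 kcal/mol at ωB97X-D/def2-TZVP and 21.9 kcal/mol at ωB97M-V/def2-TZVP. The blind forecast of 22.0 kcal/mol for the barrier in electronic energy above the complex of the two partners at ωB97M-V/def2-TZVP//B3LYP-D3(BJ)/def2-SVP in the gas phase came out 0.1 kcal/mol too high, which counts as a hit.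

The whole step carries a reaction energy of -70.7 kcal/mol in electronic energy between the minima at the two ends of the path at ωB97M-V/def2-TZVP//B3LYP-D3(BJ)/def2-SVP in the gas phase.

Next, the frontier orbitals of the two molecules. Partner A has the HOMO of partner A at -6.6 eV at B3LYP-D3(BJ)/def2-SVP and the LUMO of partner A at -1.1 eV at B3LYP-D3(BJ)/def2-SVP. Partner B has the HOMO of partner B at -7.5 eV at B3LYP-D3(BJ)/def2-SVP and the LUMO of partner B at 0.7 eV at B3LYP-D3(BJ)/def2-SVP. The gap from the HOMO of partner A to the LUMO of partner B at B3LYP-D3(BJ)/def2-SVP, 7.3 eV, is larger than the gap from the HOMO of partner B to the LUMO of partner A at B3LYP-D3(BJ)/def2-SVP, 6.3 eV.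

On to the geometry of the saddle point, starting from the terminal atoms. The optimised structure has N4-C6 at 2.15 Å at the transition state. The forecast of 2.15 Å for N4-C6 came out exactly right, which counts as a hit.

The other new bond comes out with N8-C7 at 2.22 Å. The forecast of 2.30 Å for N8-C7 came out 0.08 Å too long, which counts as a hit.

For comparison, the closed ring has N4-C6 at 1.36 Å at the product end of the path and N8-C7 at 1.37 Å.

The motion over the saddle point is shared out between the two contacts: N8-C7 makes up 28% of the stretching of the two forming bonds in the imaginary mode, and N4-C6 makes up 72% of the stretching of the two forming bonds in the imaginary mode.

Now the bonding. The charges are IAO charges and the bond orders are of Wiberg's kind, in the IAO basis, at B3LYP-D3(BJ)/def2-SVP.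

At the saddle point the calculation finds an N4-C6 bond order of 0.31 at the transition state and an N8-C7 bond order of 0.25. The bonds inside the two molecules stand at an N3-N4 bond order of 2.12 and a C7-C6 bond order of 2.55.

Between the two molecules, partner A has taken up 0.03 e of charge at the transition state, and partner B has given up 0.03 e of charge at the transition state.

How far along is the step at this point? N4-C6 has made 23% of its change in bond order at the transition state, and N8-C7 has made 20% of its change in bond order. The two forming bonds have made 22% of their change in bond order on average. The blind forecast that the transition state would be early holds: the saddle point is early.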